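`C[C:2]1(C)[N:4]=[N:7][C:8](C#N)(C#N)[S:1]1`

Start with the bonds C2-N4 and N7-C8 in `C[C:2]1(C)[N:4]=[N:7][C:8](C#N)(C#N)[S:1]1>>C[C:2](C)=[S+:1][C-:8](C#N)C#N.[N:4]#[N:7]`: you have to break both of them. The step drawn here, read from left to right, is a loss of dinitrogen from a 2,5-dihydro-1,3,4-thiadiazole to a reactive thiocarbonyl ylide, which goes on to a thiirane in the Barton-Kellogg olefination. What does the reactant look like? It is a five-membered ring, and you can walk it as S1, C2, N4, N7, C8, with C8 bonded to S1 again. N4 and N7 are joined by a double bond. What sits at the reacting atoms? C2 bears two methyl groups, C8 bears two cyano groups, and S1 is the ring atom bonded to both of these carbons. The reactant carries no formal charge. What is new on the right? You now have two molecules, and neither has a ring. One is dinitrogen, with N4 and N7 joined by a triple bond. In the other, C2-S1 rises to a double bond. S1 bears a positive formal charge and C8 a negative one, which leaves the ylide neutral as a whole. C2 keeps its two methyl groups, and C8 keeps its two cyano groups.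

The geometries come from B3LYP-D3(BJ)/def2-SVP; the barriers, electronic energies in the gas phase, count from the reactant at its lowest located minimum. 9.4 kcal/mol at B3LYP-D3(BJ)/def2-SVP, 15.0 kcal/mol at ωB97M-V/def2-TZVP: this step's barrier moves by +5.6 kcal/mol between the two. Computed alike, 36 steps of its class show a median move of +4.7 kcal/mol; eight of ten are found in the span from +2.7 kcal/mol to +5.6 kcal/mol: this step lies at the upper edge of that span. For a next step of this class computed alike: add the class's median to the barrier at B3LYP-D3(BJ)/def2-SVP and allow for 2.0 kcal/mol: in eight of ten or more of these steps the sum lay that near the barrier at ωB97M-V/def2-TZVP. This step's own barriers, 9.4 kcal/mol at B3LYP-D3(BJ)/def2-SVP and 15.0 kcal/mol at ωB97M-V/def2-TZVP, differ by 5.6 kcal/mol; the median puts the sum at 14.1 kcal/mol, a distance of 0.9 kcal/mol: within the allowance. This step belongs to the 36 steps counted.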